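Look at the ring with me. In `C[C@@H:4]1[C:9](=O)[NH:7][C@@H:6]1C` four atoms close a circle: C4, C9, N7 and C6. C9 carries the carbonyl oxygen, N7 carries a hydrogen, and C4 and C6 each carry a methyl group. These same four atoms are the ones in which every bond change of this reaction takes place, so the ring of the molecule is also the ring of reacting atoms.

What does the reaction do to it? Written out, it is `C[C@@H:4]1[C:9](=O)[NH:7][C@@H:6]1C>>[H]/[N:7]=[CH:6]\C.C[CH:4]=[C:9]=O`. The bond C6-C4 breaks, and the bond N7-C9 breaks. Those two bonds lie opposite each other in the ring, so the molecule comes apart into two fragments. One fragment is `[H]/[N:7]=[CH:6]\C`, in which C6-N7 rises to a double bond. The other is `C[CH:4]=[C:9]=O`, in which C4-C9 rises to a double bond.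

You now have the questions. Where on the path does the transition state lie? How far has each of the two breaking bonds come there? How high is the barrier?

Two conventions are needed for the walk. For the energies, what follows is electronic energy at B3LYP-D3(BJ)/def2-SVP in the gas phase wherever nothing else is named, with each barrier counted from the minimum at the reactant end of the path. For the bonds, bond orders are Wiberg bond orders in the IAO basis.

Start at the reactant end and keep your eye on these two ring bonds: 1% into the stretch of the path in which the bonds change, the electronic energy at B3LYP-D3(BJ)/def2-SVP in the gas phase stands at 16.3 kcal/mol above the minimum at the reactant end of the path; C6-C4 is 1.61 Å long (bond order 0.94), N7-C9 is 1.40 Å long (1.10).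

Does the path pause anywhere on the way? In the calculation, the path has a single stage.

Where is the top? The computed path says that the transition state comes at 72% of the stretch of the path in which the bonds change. Look at the same two bonds at that place: 72% into the stretch of the path in which the bonds change, the electronic energy at B3LYP-D3(BJ)/def2-SVP in the gas phase stands at 60.8 kcal/mol above the minimum at the reactant end of the path; C6-C4 is 2.59 Å long (bond order 0.24), N7-C9 is 1.64 Å long (0.66). Which of the two has come further? Here C6-C4 is further along than N7-C9 at the transition state. You can also ask each bond separately where it reaches its midpoint. For one of them, C6-C4 is half changed at 60% of the stretch of the path in which the bonds change. For its partner across the ring, N7-C9 is half changed at 74% of that stretch. And what kind of transition state is this? By the calculation's own measure, judged by how far the bond changes have come, the transition state is central.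

How high is it, then? The path's top corresponds to a barrier of 60.8 kcal/mol in electronic energy above the minimum at the reactant end of the path at B3LYP-D3(BJ)/def2-SVP in the gas phase. A second energy evaluated on the same geometries yields a barrier of 64.6 kcal/mol in electronic energy above the minimum at the reactant end of the path at ωB97M-V/def2-TZVP//B3LYP-D3(BJ)/def2-SVP in the gas phase.

Now go past the top, toward the two fragments. What is there still to see between C6 and C4, and between N7 and C9? Close to the product end of the stretch, 98% into the stretch of the path in which the bonds change, the electronic energy at B3LYP-D3(BJ)/def2-SVP in the gas phase stands at 48.2 kcal/mol above the minimum at the reactant end of the path; C6-C4 is 2.88 Å long (bond order 0.02), N7-C9 is 2.25 Å long (0.12).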